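Start with the drawing and with what sits on or next to the atoms that react: `COC(OC)[C:6](=[C:10]=[O:2])[C:3](C)=[O:5].C[C:1]#[CH:7]>>COC(OC)[c:6]1[c:10](=[O:2])[c:1](C)[cH:7][o:5][c:3]1C`. As drawn, from left to right, this step is a [4+2] cycloaddition of an alpha-oxoketene with an alkyne to a 4H-pyran-4-one.

The ketene `COC(OC)[C:6](=[C:10]=[O:2])[C:3](C)=[O:5]` has its cumulated carbon-carbon-oxygen chain in C6, C10 and O2. C10 is the central carbon of that chain and bears nothing beyond C6 and O2. C6 is the substituted end, and it bears two groups. One is a dimethoxymethyl group, a carbon with two methoxy groups and a hydrogen, and none of its bonds stands among those that change. The other is an acetyl group: C3 bears a methyl group and the carbonyl oxygen O5. Read along the skeleton, O5, C3, C6 and C10 make a run of four atoms, with O5 at one end and C10 at the other.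

The partner `[CH:7]#[C:1]C` is propyne. C1 is the alkyne carbon that bears the methyl group, and C7 is the alkyne carbon that bears a hydrogen. The two ends of this triple bond meet the two ends of the run of four atoms. C10-C1 forms, joining the ketene carbon to the methyl-bearing alkyne carbon, and O5-C7 forms, joining the acetyl oxygen to the hydrogen-bearing alkyne carbon. Within the old skeleton, O5-C3 drops to a single bond, C3-C6 rises to a double bond, C6-C10 drops to a single bond, and the triple bond C7-C1 becomes a double bond. The new six-membered ring has O5 as its ring oxygen, with C3 and C1 each bearing a methyl group, C6 the dimethoxymethyl group, and C10 the carbonyl oxygen O2.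

Counted from the separated molecules: electronic energies, gas phase, geometries from B3LYP-D3(BJ)/def2-SVP throughout. From M06-2X/def2-TZVP to ωB97M-V/def2-TZVP this step's barrier goes from 27.2 kcal/mol to 25.5 kcal/mol: by -1.7 kcal/mol. In its class, 127 steps computed alike, the same change comes to -1.0 kcal/mol in the median and to between -1.6 kcal/mol and -0.3 kcal/mol in eight of ten: this step lies under the lower end of that span. For a next step of this class computed alike: add the class's median to the barrier at M06-2X/def2-TZVP and allow for 0.7 kcal/mol: in eight of ten or more of these steps the sum lay that near the barrier at ωB97M-V/def2-TZVP. This step's own sum, 26.2 kcal/mol, misses its barrier at ωB97M-V/def2-TZVP by 0.7 kcal/mol: within the allowance; that allowance is the span's longer side: a step can lie beyond the nearer end of the span and within the allowance; taken as it is, the barrier at M06-2X/def2-TZVP misses that at ωB97M-V/def2-TZVP by 1.7 kcal/mol; this step is one of the 127 steps counted.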